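The ring in `CO[C:7]1=[C:9](O[Si](C)(C)C)[CH2:6][O:2][C:1](=O)[CH2:8]1>>CO[C:7]([C:9](O[Si](C)(C)C)=[CH2:6])=[CH2:8].O=[C:1]=[O:2]` carries a methoxy group on C7 and a trimethylsilyloxy group on C9, and these two carbons share the only carbon-carbon double bond of the ring. C6 is a methylene carbon between C9 and the ring oxygen O2, and C8 is a methylene carbon between C7 and the carbonyl carbon C1. The ring of `CO[C:7]1=[C:9](O[Si](C)(C)C)[CH2:6][O:2][C:1](=O)[CH2:8]1` has six atoms, C7, C9, C6, O2, C1 and C8, and its ester link lies inside the ring. C1 also bears a carbonyl oxygen outside the ring. Each oxygen-bearing alkene carbon thus stands next to a methylene carbon, C7 beside C8 and C9 beside C6.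

Cutting the ring at two places gives both products. C8-C1 breaks, and C6-O2 breaks. C1 leaves with its two oxygens as carbon dioxide, `O=[C:1]=[O:2]`. The other four carbons stay linked as the chain C8, C7, C9, C6 and make up the diene `[CH2:8]=[C:7](OC)[C:9](=[CH2:6])O[Si](C)(C)C`. No new connection arises between atoms: every other change is a change of order between atoms already bonded. O2-C1 rises to a double bond, which gives the linear product its second carbon-oxygen double bond. C8-C7 rises to a double bond, C9-C6 rises to a double bond, and C7-C9 drops to a single bond. The methoxy and trimethylsilyloxy groups stay on C7 and C9, now the two inner carbons of the diene, while C6 and C8 become its methylene ends. No hydrogen moves, and every structure is drawn neutral. How high is the saddle point of this cleavage?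

Energies are electronic, at B3LYP-D3(BJ)/def2-SVP; the barrier is counted from the minimum at the reactant end of the path; each number in a solvent rests on single points at the gas-phase geometries and is set against the gas phase; 0.5 kcal/mol or less counts as about the same. In the calculation the loss of carbon dioxide from the ring has a barrier of 30.3 kcal/mol in the gas phase. The conductor-like model lowers the barrier by 5.3 kcal/mol in acetonitrile and lowers it by 2.9 kcal/mol in toluene. SMD lowers the barrier by 4.3 kcal/mol in acetonitrile and lowers it by 1.6 kcal/mol in toluene. For toluene SMD leaves the barrier 1.3 kcal/mol above the conductor-like model's, the larger of the two gaps between the models. The charges are IAO charges. The labelled atoms are C1, O2, C6, C7, C8 and C9, the six ring atoms as drawn: C8-C1 and C6-O2 break, C8-C7, C9-C6 and O2-C1 each rises to a double bond, and C7-C9 drops to a single bond. At the transition state the labelled atoms bear 0.41 e more charge, signs aside, than at the reactant end of the path. In every 100 steps computed alike whose labelled atoms bear over 0.10 e more charge, signs aside, at the transition state, acetonitrile in the conductor-like model lowers the barrier in 64, raises it in 16 and leaves it about the same in 20: this step belongs to the 64 with the lower barrier; in SMD acetonitrile lowers this step's barrier.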